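`C1CC1/[CH:7]=[CH:5]\[O:6][CH2:2][CH:8]=[CH2:9]`

Two bonds carry this step: C7-C9 forms and O6-C2 breaks. The starting material `C1CC1/[CH:7]=[CH:5]\[O:6][CH2:2][CH:8]=[CH2:9]` is an allyl ether of an enol, with a cyclopropyl group on C7. On the way to `C1CC1[C@@H:7]([CH2:9][CH:8]=[CH2:2])[CH:5]=[O:6]` the atoms in between change their pairing as well. C5-O6 rises to a double bond and becomes the aldehyde group. C2-C8 rises to a double bond and becomes the new terminal alkene. C7-C5 drops to a single bond, and C8-C9 drops to a single bond. C7 ends up as a stereocentre that holds the cyclopropyl group, the aldehyde carbon C5 and the allyl chain through C9. The cyclopropane itself is drawn the same on both sides of the arrow.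

In the calculation the reacting atoms form a ring of six atoms at the saddle point, and its shape is a boat.

What I want to know as someone who has to plan around this rearrangement is plain. How high is the barrier? And how far does the answer depend on the method that was asked? One saddle point can be quoted with several numbers, all of them correct, and a number is only usable with its convention attached. For what comes next, energies are given in electronic energy at ωB97M-V/def2-TZVP//B3LYP-D3(BJ)/def2-SVP in the gas phase, unless something else is named, and a barrier is counted from the reactant at its lowest located minimum.

With that convention, the computed result is a barrier in electronic energy above the reactant at its lowest located minimum at ωB97M-V/def2-TZVP//B3LYP-D3(BJ)/def2-SVP in the gas phase that comes to 36.7 kcal/mol.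

What do other methods say for the very same geometries? Set side by side, the barrier in electronic energy above the reactant at its lowest located minimum in the gas phase, always with the saddle point and the minima on both sides as optimised at B3LYP-D3(BJ)/def2-SVP, comes to 29.8 kcal/mol at B3LYP-D3(BJ)/def2-SVP, 28.2 kcal/mol at B3LYP-D3(BJ)/def2-TZVP, 37.7 kcal/mol at M06-2X/6-31G(d), 37.7 kcal/mol at ωB97X-D/def2-SVP and 36.7 kcal/mol at ωB97M-V/def2-TZVP.

Each of these can also be read as a shift against the method that supplied the geometries. With a change of basis set alone, in electronic energy in the gas phase, the change from B3LYP-D3(BJ)/def2-SVP to B3LYP-D3(BJ)/def2-TZVP//B3LYP-D3(BJ)/def2-SVP lowers the barrier, counted from the reactant at its lowest located minimum, by 1.7 kcal/mol. With another functional, in electronic energy in the gas phase, the change from B3LYP-D3(BJ)/def2-SVP to M06-2X/6-31G(d)//B3LYP-D3(BJ)/def2-SVP raises the barrier, counted from the reactant at its lowest located minimum, by 7.9 kcal/mol. With the third, in electronic energy in the gas phase, the change from B3LYP-D3(BJ)/def2-SVP to ωB97X-D/def2-SVP//B3LYP-D3(BJ)/def2-SVP raises the barrier, counted from the reactant at its lowest located minimum, by 7.8 kcal/mol.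

That leaves the surroundings. What happens to the number when the molecule is placed in a medium? Four cases were tried. In one of them, going from the gas phase to a conductor-like polarizable continuum model of acetonitrile at B3LYP-D3(BJ)/def2-SVP, in electronic energy, lowers the barrier, counted from the reactant at its lowest located minimum, by 1.1 kcal/mol. In the next, going from the gas phase to the SMD (solvation model based on density) continuum model of acetonitrile at B3LYP-D3(BJ)/def2-SVP, in electronic energy, moves the barrier, counted from the reactant at its lowest located minimum, by 0.2 kcal/mol, which counts as about the same. Then, going from the gas phase to a conductor-like polarizable continuum model of toluene at B3LYP-D3(BJ)/def2-SVP, in electronic energy, moves the barrier, counted from the reactant at its lowest located minimum, by 0.6 kcal/mol, which counts as about the same. Finally, going from the gas phase to the SMD (solvation model based on density) continuum model of toluene at B3LYP-D3(BJ)/def2-SVP, in electronic energy, moves the barrier, counted from the reactant at its lowest located minimum, by 0.1 kcal/mol, which counts as about the same.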